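The forecaster could see the two drawn structures, the list of bonds that change, and the fact that the path asked about runs through a boat. No energy, no distance and no bond order lay before it. The starting material is `CN(C)/[CH:8]=[CH:4]/[CH2:1][CH2:3]/[CH:5]=[CH:2]/C`, an open chain with a double bond near each end, and the product is `CN(C)[C@@H:8]([C@@H:2](C)[CH:5]=[CH2:3])[CH:4]=[CH2:1]`.

Reading the drawings is simple enough. C2-C8 forms between the two outer ends of the chain. C3-C1 breaks in the middle of the chain. C5-C3 rises to a double bond and C1-C4 rises to a double bond, while C2-C5 drops to a single bond and C4-C8 drops to a single bond. The six reacting atoms make up a ring of six atoms at the transition state. The dimethylamino group stands on C8 and a methyl group stands on C2, so both ends of the new bond carry a substituent.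

From here the forecaster reasoned toward its guesses. It reasoned that the amino nitrogen is conjugated with the neighbouring double bond in the starting material and that part of this would have to be given up on the way to the saddle point. It also thought that the nitrogen lone pair could steady allyl-like character in the fragment of C8, C4 and C1. A saddle point made of two allyl-like fragments was therefore expected, with C2-C8 rather long and C3-C1 stretched but shorter than C2-C8. For the barrier the forecaster assumed the usual value of an unsubstituted boat as its starting point. It reasoned that the amino group should take something off and that the lost conjugation should put something back on. The forecaster judged the two distances to straddle the midpoint of the change and so expected a central transition state.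

Now to the optimised saddle point, beginning with the new bond. The geometry shows C2-C8 at 2.33 Å at the transition state, against C2-C8 at 1.56 Å at the product end of the path. On this distance, the blind forecast of 2.35 Å for C2-C8 at the transition state came out 0.02 Å too long, which counts as a hit. The bond in the middle of the chain starts with C3-C1 at 1.55 Å at the reactant end of the path, and the saddle point has C3-C1 at 2.54 Å at the transition state. The forecast of 2.05 Å for C3-C1 came out 0.49 Å too short.

How far have the two bonds come? A convention is needed for that: by bond order is meant the Wiberg bond order in the IAO basis, by charge the IAO charge, at B3LYP-D3(BJ)/def2-SVP. In the calculation, C2-C8 stands at 36% of its change in bond order at the transition state, and C3-C1 stands at 78% of its change in bond order. The saddle point carries a bond order of 0.35 for C2-C8 and a bond order of 0.22 for C3-C1. For the pair, the two forming and breaking bonds have made 57% of their change in bond order on average. Where that puts the saddle point on the path: the blind forecast that the transition state would be central holds: the saddle point is central.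

What remains is the height of the climb. One convention for the energies: unless something else is named, an energy here is an electronic energy at ωB97X-D/def2-SVP on geometries from B3LYP-D3(BJ)/def2-SVP in the gas phase, and a barrier is counted from the minimum at the reactant end of the path. The path computed for this step runs through the boat saddle point. The product end of the path comes with an 11.7 kcal/mol reaction energy in electronic energy between the minima at the two ends of the path at ωB97X-D/def2-SVP//B3LYP-D3(BJ)/def2-SVP in the gas phase. Several functionals were tried for the climb itself. The functional used for the geometries yields a 42.1 kcal/mol barrier in electronic energy above the minimum at the reactant end of the path at B3LYP-D3(BJ)/def2-SVP in the gas phase. A second functional with a triple-zeta basis returns a 46.0 kcal/mol barrier in electronic energy above the minimum at the reactant end of the path at PBE0-D3(BJ)/def2-TZVP//B3LYP-D3(BJ)/def2-SVP in the gas phase. A third functional puts the saddle point at a 51.1 kcal/mol barrier in electronic energy above the minimum at the reactant end of the path at ωB97X-D/def2-SVP//B3LYP-D3(BJ)/def2-SVP in the gas phase. Set against that number, the blind forecast of 34.0 kcal/mol for the barrier in electronic energy above the minimum at the reactant end of the path at ωB97X-D/def2-SVP//B3LYP-D3(BJ)/def2-SVP in the gas phase came out 17.1 kcal/mol too low.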